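Which bonds have to be made and broken in `COC(=O)C[C:7]#[N+:8][N-:1]/[CH:5]=[CH:4]/C>>COC(=O)C[C:7]1=[N:8][N:1]=[CH:5][C@@H:4]1C`? C7-C4 forms. It is the one new bond, and the drawing shows none that breaks outright. The rest is a change of orders along the chain. C7-N8 is drawn triple on the left and double on the right. N1-C5 rises to a double bond. C5-C4 drops to a single bond. N1-N8 is drawn single on both sides.

What sits on these atoms? C7 and C4 are the two ends of a chain of five atoms, running C7, N8, N1, C5, C4, so a ring closes when they join. C7 carries a methylene group that leads on to the ester group, C4 carries a methyl group, and C5 carries a hydrogen. The left-hand structure has formal charges, plus on N8 and minus on N1. The right-hand structure has none. Its ring is five-membered.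

The step drawn here, read from left to right, is a 1,5-electrocyclisation of an N-vinyl nitrile imine.

That name leaves the path open, so what has to be known? Does the ring close in one go, or does the path pass through an intermediate? How far apart are C7 and C4 at the saddle point, and what has happened to the other bonds by then? What does the passage cost, and where does the step end?

The path has a single stage.

Bond orders are Wiberg bond orders in the IAO basis and charges are IAO charges, at B3LYP-D3(BJ)/def2-SVP.

The optimised saddle point has C7-C4 at 2.43 Å at the transition state with a bond order of 0.31 for C7-C4. What distance is there still to cover? The closed ring has C7-C4 at 1.51 Å at the product end of the path. In terms of bond order, C7-C4 has covered 24% of the way to its product bond order at the transition state.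

And the bonds of the chain? On either side of C5 the structure has a bond order of 1.34 for N1-C5 and a bond order of 1.54 for C5-C4. Along the nitrile imine part it has a bond order of 1.99 for C7-N8 and a bond order of 1.37 for N1-N8.

Does charge shift on the two carbons that are joining? The calculation places -0.05 e on C7 at the reactant end of the path, beside 0.02 e on C7 at the transition state. The partner atom has -0.17 e on C4 at the reactant end of the path, beside -0.17 e on C4 at the transition state.

Where between the two ends does this point lie? This is an early transition state.

How high is it, then? Unless something else is named, an energy here is an electronic energy at PBE0-D3(BJ)/def2-TZVP on geometries from B3LYP-D3(BJ)/def2-SVP in the gas phase and a barrier is counted from the reactant at its lowest located minimum. The passage costs a barrier of 14.9 kcal/mol above the reactant at its lowest located minimum, in electronic energy at PBE0-D3(BJ)/def2-TZVP//B3LYP-D3(BJ)/def2-SVP in the gas phase. And the end of the step? The ring closure comes out with a reaction energy that comes to -45.5 kcal/mol between the reactant and the product, each at its lowest located minimum, in electronic energy at PBE0-D3(BJ)/def2-TZVP//B3LYP-D3(BJ)/def2-SVP in the gas phase.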